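Bonds to make and break, reading `[CH2:6]=[S+:4][O-:3].N#Cc1cccc([C:9]#[CH:1])c1>>N#Cc1cccc([C:9]2=[CH:1][CH2:6][S:4][O:3]2)c1`: C6-C1 and O3-C9 form, and the drawing breaks none outright. As drawn, from left to right, this step is a 1,3-dipolar cycloaddition of a sulfine (a thiocarbonyl oxide) to an alkyne. On the left, the sulfine is a three-atom chain: the methylene carbon C6 is double-bonded to S4, which bears the formal positive charge, and S4 is singly bonded to O3, which bears the formal negative charge. Its partner is a benzene ring with two substituents meta to each other, a cyano group and a terminal alkyne. Alkyne carbon C9 is attached to the ring; C1, at the open end, carries one hydrogen. On the right there is one molecule, and it has no formal charges. Note for later: C6-S4 drops to a single bond. C1-C9 goes from the triple bond of the alkyne to a double bond. The new ring has five atoms, C9, C1, C6, S4 and O3, with sulfur and oxygen adjacent. In it, C6 is a methylene group between C1 and S4. C9 carries the benzene ring and O3 and has no hydrogen, while C1 keeps its one hydrogen and is bonded to C6. The geometries come from B3LYP-D3(BJ)/def2-SVP and stay the same at both levels; electronic energies in the gas phase are used throughout; a reaction energy is the difference between the separate, relaxed molecules of the two sides. This step's reaction energy is -66.8 kcal/mol at B3LYP-D3(BJ)/def2-SVP and -47.7 kcal/mol at B3LYP-D3(BJ)/def2-TZVP; the shift is +19.1 kcal/mol. Over 679 counted steps of this class, the shift has its median at +19.0 kcal/mol; +17.7 kcal/mol to +20.7 kcal/mol holds eight of ten; this step is among those counted and lies inside that span. For a further step in this class, the estimate of the reaction energy at B3LYP-D3(BJ)/def2-TZVP is the value at B3LYP-D3(BJ)/def2-SVP plus 19.0 kcal/mol, usually to within 1.7 kcal/mol (how far the span above reaches from its median); the margin is on the shift between the two levels alone, not on how accurate either level is. On this step: -66.8 kcal/mol plus 19.0 kcal/mol gives -47.8 kcal/mol; the calculation at B3LYP-D3(BJ)/def2-TZVP has -47.7 kcal/mol; the difference, 0.1 kcal/mol, is inside the margin.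

How often such an estimate holds was counted on some computed cases of the class; for further cases it may hold less often.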